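What can be read off the drawing before any energy is asked for? The reactant `Fc1ccc([C:8]([CH2:5][O:7][CH:4]=[CH2:2])=[CH2:9])cc1` has an oxygen, O7, between a vinyl group (C4 and C2) and a methylene carbon, C5. C5 hangs on C8, which bears the fluorophenyl ring and a terminal methylene, C9. The fluorine sits on the ring opposite to C8. In the product `Fc1ccc([C:8](=[CH2:5])[CH2:9][CH2:2][CH:4]=[O:7])cc1` the chain is joined differently. C2-C9 forms and O7-C5 breaks. C4-O7 rises to a double bond and C5-C8 rises to a double bond. C2-C4 drops to a single bond and C8-C9 drops to a single bond. The reacting atoms form a ring of six atoms at the transition state, in a chair shape.

How high would one put the saddle point from this alone? The forecaster reasoned that the aryl group stays conjugated with a double bond on both sides, so that it should change the overall balance hardly at all. It thought that the fluorine would have almost no net effect on the barrier, and that the bare vinyl end would bring no acceleration. The barrier was therefore expected to lie where the unsubstituted allyl vinyl ether has it. For the reaction energy the forecaster argued that the gain of a carbonyl group should place the aldehyde clearly below the ether.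

Before a number can be weighed, its convention has to be known: the level is ωB97M-V/def2-TZVP//B3LYP-D3(BJ)/def2-SVP in the gas phase and the energies are given in electronic energy, unless something else is named; a barrier is counted from the reactant at its lowest located minimum. On that footing the calculation finds a barrier of 30.8 kcal/mol in electronic energy above the reactant at its lowest located minimum at ωB97M-V/def2-TZVP//B3LYP-D3(BJ)/def2-SVP in the gas phase. On the height of the climb, the blind forecast of 29.0 kcal/mol for the barrier in electronic energy above the reactant at its lowest located minimum at ωB97M-V/def2-TZVP//B3LYP-D3(BJ)/def2-SVP in the gas phase was 1.8 kcal/mol too low, which counts as a hit. The two sides of the equation are separated by a reaction energy of -18.5 kcal/mol in electronic energy between the separate, relaxed molecules of the two sides at ωB97M-V/def2-TZVP//B3LYP-D3(BJ)/def2-SVP in the gas phase. The blind forecast of -20.0 kcal/mol for the reaction energy in electronic energy between the separate, relaxed molecules of the two sides at ωB97M-V/def2-TZVP//B3LYP-D3(BJ)/def2-SVP in the gas phase was 1.5 kcal/mol too low, which counts as a hit.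

Is this the only number that the same saddle point can carry? Next comes the vibrational ground level: going from electronic energy to electronic energy with zero-point energy at B3LYP-D3(BJ)/def2-SVP in the gas phase lowers the barrier, counted from the reactant at its lowest located minimum, by 1.5 kcal/mol. The enthalpy of activation is the difference in enthalpy between the transition state and the reactant, that is, the electronic energy difference with zero-point and thermal terms included. Here going from electronic energy to enthalpy at B3LYP-D3(BJ)/def2-SVP in the gas phase lowers the barrier, counted from the reactant at its lowest located minimum, by 1.9 kcal/mol, and the result is a barrier of 28.9 kcal/mol in enthalpy above the reactant at its lowest located minimum at ωB97M-V/def2-TZVP//B3LYP-D3(BJ)/def2-SVP in the gas phase. What does the free energy say? The harmonic treatment yields a barrier of 30.5 kcal/mol in free energy (harmonic, 1 atm) above the reactant at its lowest located minimum at ωB97M-V/def2-TZVP//B3LYP-D3(BJ)/def2-SVP in the gas phase. With the low modes handled after Grimme one obtains a barrier of 30.1 kcal/mol in free energy (low modes after Grimme, 1 atm) above the reactant at its lowest located minimum at ωB97M-V/def2-TZVP//B3LYP-D3(BJ)/def2-SVP in the gas phase. What remains is the standard state, and there the computed value is a barrier of 30.1 kcal/mol in free energy (low modes after Grimme, 1 M) above the reactant at its lowest located minimum at ωB97M-V/def2-TZVP//B3LYP-D3(BJ)/def2-SVP in the gas phase.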